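`[O:4]=[C:1]([CH2:2][CH2:6]C(F)(F)F)[N:3]1[CH2:7]C([CH2:5]1)c1c(cc(F)cc1)F`

We begin beside the bond C1-N3: C1 carries O4 and a chain running through C2 and C6 to a trifluoromethyl group, while N3 carries C5 and C7 of a four-membered ring, whose far carbon holds a difluorophenyl group: `[O:4]=[C:1]([CH2:2][CH2:6]C(F)(F)F)[N:3]1[CH2:7]C([CH2:5]1)c1c(cc(F)cc1)F`. The motion is a turn around the carbon-nitrogen bond of a tertiary amide. Start and end share one drawing, and every bond stays in place. Energies and coordinates were taken from OrbMol v2 (a neural network potential).

The forecaster took C1-N3 for an amide bond with partial double character and counted the barrier as the price of breaking the overlap between the nitrogen lone pair and the carbonyl. At the saddle it placed the carbonyl plane roughly perpendicular to the mean plane of the ring, with N3 pyramidalized until its lone pair no longer fed C1. The four-membered ring mattered most in its thinking: the pinched angle at N3 tied C5 and C7 back, leaving little clash for rotation to relieve, and it let N3 pyramidalize easily, which eased the saddle and weakened the resonance, both pointing to a barrier a little below that of an open dialkyl amide. The trifluoromethyl group further down the chain was judged to add only a little through its pull on the carbonyl, and the fluorinated aryl group across the ring almost nothing. With C5 and C7 nearly equivalent, it took the ends to be almost equal in energy, and with no polar medium to favour the ground state it committed to its figure for the barrier. It had the axis stretch at the saddle toward a single bond to a pyramidal nitrogen.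

Now we walk the path on the board. In the first minimum C7 stands on the side of O4, and in the second minimum C5 does. In the first minimum the torsion angle O4-C1-N3-C5 is about 155°, at the saddle point 49°, in the second minimum about 15°, and the dihedral angle O4-C1-N3-C7 passes from about 15° in the first minimum to -53° at the saddle point and to about 155° in the second minimum. At the saddle point C7 and C5 straddle the carbonyl plane and lean toward O4. C1-N3 is 1.35 Å in the first minimum, 1.44 Å at the saddle point and 1.35 Å in the second minimum. In the first minimum the sum of the three bond angles at N3 is 351°, at the transition state about 320°, in the second minimum 351°. The group joined through C1-C2 turns as well, and the torsion O4-C1-C2-C6 is about -55° in the first minimum, -10° at the saddle point and about -50° in the second minimum. In the first minimum C1-C2 is 1.52 Å, at the transition state 1.51 Å, in the second minimum 1.52 Å.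

The scale is gas-phase electronic energy, from the starting minimum. On that scale the path climbs over a 15.8 kcal/mol barrier. One initial conformer underlies the barrier. The end lies at -0.6 kcal/mol against the start, which counts as level. C7 and C5 are alike in the drawing, so any gap between the ends comes from the shape of the rest. The potential imitates ωB97M-V in def2-TZVPD.

We now hold the forecast against these numbers. On the barrier the forecaster said 15.0 kcal/mol, which is 0.8 kcal/mol too low. The forecast of 1.44 Å for the axis at the saddle point met the computed value. Only one of the two ways over the top was computed.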